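A: Start with the drawn reactant, `C[C:7](C)([CH3:1])[NH:8][NH:3]N`. C7 is a quaternary carbon carrying three methyl groups, one of them C1, and the nitrogen N8. N8 is bonded to N3, and N3 bears the hydrogen H3 and a terminal amino group.

B: And the products?

A: Methane, `[CH4:1]`, and `C[C-:7](C)/[NH+:8]=[N:3]\N`, which is drawn with a negative formal charge on C7 and a positive one on N8. C7-C1 breaks, N3-H3 breaks, and C1-H3 forms. The reacting atoms C1, C7, N8, N3 and H3 make a ring of five in the transition state.

B: What would one expect from the structures alone?

A: The forecaster reasoned that the methyl carbon has nothing of its own with which to attract the hydrogen. It thought that the carbon-carbon bond should therefore be on its way before the new carbon-hydrogen bond changes. The forecaster judged the charge-separated products to be costly in energy, so the transition state should come late. It expected no hidden intermediate, and the path should run in a single stage. The forecaster argued that losing a carbon-carbon single bond and separating charge without a solvent should give a very large barrier.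

B: Then let us walk the path. What conventions apply?

A: For the energies, barriers are counted from the minimum at the reactant end of the path; unless something else is named they are given in electronic energy, in the gas phase, at B3LYP-D3(BJ)/def2-SVP. For the bonds, the charges are IAO charges and the bond orders are of Wiberg's kind, in the IAO basis.

B: Take a point in the middle of the climb and look at the three changing bonds around the ring.

A: There the calculation gives this state of the ring: at 51% of the stretch of the path in which the bonds change the electronic energy at B3LYP-D3(BJ)/def2-SVP in the gas phase is 59.6 kcal/mol above the minimum at the reactant end of the path, with C1-H3 at 1.72 Å (bond order 0.19), C7-C1 at 2.44 Å (0.52), N3-H3 at 1.06 Å (0.74).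

B: Where does the top lie?

A: According to the calculation, the transition state comes at 63% of the stretch of the path in which the bonds change. On the position: the blind forecast that the transition state would be late does not hold: judged by how far the bond changes have come, the transition state is central.

B: How do the two breaking bonds stand at that point?

A: The bond orders say that at the transition state, N3-H3 is less advanced than C7-C1.

B: And the sequence of the carbon-carbon bond and the new bond to hydrogen?

A: The calculation finds that C7-C1 reaches half of its change at 52% of the stretch of the path in which the bonds change, and that C1-H3 reaches half of its change at 65% of that stretch. On the sequence: the blind forecast that C7-C1 would change before C1-H3 along the path has the numbers leaning its way: they put C7-C1 ahead, though not by enough on every measure for a firm call.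

B: Now the far end. What is there to look at once methane has its fourth hydrogen?

A: The distance between the methyl carbon and C7, and what remains between N3 and H3. The calculation gives the answer near the end of the stretch: at 98% of the stretch of the path in which the bonds change the electronic energy at B3LYP-D3(BJ)/def2-SVP in the gas phase is 37.3 kcal/mol above the minimum at the reactant end of the path, with C1-H3 at 1.10 Å (bond order 0.90), C7-C1 at 2.76 Å (0.03), N3-H3 at 1.82 Å (0.07).

B: Is there any pause on the way?

A: On the shape of the path: the blind forecast that the path would run in one stage holds: along the path the bonds change in one stage.

B: That leaves the height of the climb.

A: For the path itself the calculation gives a barrier of 62.9 kcal/mol in electronic energy above the minimum at the reactant end of the path at B3LYP-D3(BJ)/def2-SVP in the gas phase. A single-point energy on the same geometries gives a barrier of 71.0 kcal/mol in electronic energy above the minimum at the reactant end of the path at ωB97M-V/def2-TZVP//B3LYP-D3(BJ)/def2-SVP in the gas phase.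

B: And the verdict on the height?

A: On the barrier: the blind forecast of 75.0 kcal/mol for the barrier in electronic energy above the minimum at the reactant end of the path at B3LYP-D3(BJ)/def2-SVP in the gas phase came out 12.1 kcal/mol too high.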